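A: Read the groups off the drawing. In `C[CH:2]([C:5]#N)/[C:3](O)=[N:7]/N` the carbon C2 bears a methyl group, a hydrogen and the cyano group, whose carbon is C5. Next to it stands C3, which carries a hydroxyl group and is doubly bonded to N7. N7 in turn bears an amino group.

B: And the product?

A: In `C/[CH:2]=[C:3](/O)[N:7](N)[C:5]#N` the cyano group sits on N7. C2-C5 breaks and N7-C5 forms. C2-C3 rises to a double bond, and C3-N7 drops to a single bond. The reacting atoms C2, C3, N7 and C5 make a ring of four atoms at the transition state.

B: What would one say from the structures alone?

A: The forecaster reasoned that a migrating carbon would have to stay bonded to both ends across the four-membered arrangement, and it thought that this should be costly. The forecaster judged the cyano group to be suited to such a shift, and it pictured the hydroxyl and amino groups as stabilising the positive charge left behind. Even so it expected a demanding climb.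

B: And the sequence of the two bonds?

A: The forecaster thought the cyano group a good leaving fragment. It reasoned that N7 would become a good acceptor only once the pi bond of C3-N7 had loosened, so it expected the breaking of C2-C5 to come before the forming of N7-C5. The transition state was expected to be central, with C5 about equidistant from its two anchors. The path should run in one smooth stage, in the forecaster's view.

B: Then walk the path. Conventions first.

A: For the energies, barriers are counted from the minimum at the reactant end of the path; unless something else is named they are given in electronic energy, in the gas phase, at B3LYP-D3(BJ)/def2-SVP. For the bonds, by bond order is meant the Wiberg bond order in the IAO basis, by charge the IAO charge.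

B: Where does C5 stand between C2 and N7 at the start of the stretch?

A: The calculation finds that at 1% of the stretch of the path in which the bonds change the electronic energy at B3LYP-D3(BJ)/def2-SVP in the gas phase is 26.4 kcal/mol above the minimum at the reactant end of the path, with N7-C5 at 2.13 Å (bond order 0.09), C2-C5 at 1.50 Å (1.00).

B: Next I want the top of the profile, again with the two bonds to C5.

A: There at 67% of that stretch the energy is 66.2 kcal/mol, with N7-C5 at 1.47 Å (bond order 0.88), C2-C5 at 1.95 Å (0.47). C5 thus stands nearer to N7 than to C2, where the forecast had it about equidistant.

B: That is the saddle point?

A: Yes: the transition state comes at 67% of the stretch of the path in which the bonds change. On its position, the blind forecast that the transition state would be central does not hold: judged by how far the bond changes have come, the transition state is late.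

B: How high is the climb, then?

A: The path's own level yields a barrier of 66.2 kcal/mol in electronic energy above the minimum at the reactant end of the path at B3LYP-D3(BJ)/def2-SVP in the gas phase. A single-point energy on the same geometries gives a barrier of 71.1 kcal/mol in electronic energy above the minimum at the reactant end of the path at ωB97M-V/def2-TZVP//B3LYP-D3(BJ)/def2-SVP in the gas phase.

B: And against the number given beforehand?

A: The blind forecast of 40.0 kcal/mol for the barrier in electronic energy above the minimum at the reactant end of the path at B3LYP-D3(BJ)/def2-SVP in the gas phase came out 26.2 kcal/mol too low.

B: Which of the two bonds to C5 moves when?

A: Along the stretch N7-C5 is half changed at 47% of the stretch of the path in which the bonds change, and C2-C5 is half changed at 64% of that stretch. Turning to the sequence: the blind forecast that C2-C5 would change before N7-C5 along the path has the numbers leaning against it: they put N7-C5 ahead, though not by enough on every measure for a firm call.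

B: What about the number of stages?

A: As to the profile's shape, the forecast that the path would run in one stage holds: the path has a single stage.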